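Question: for the ring closure `C=C/[CH:2]=[N+:6](/C)[CH2-:8].C[C:3]#[CH:9]>>C=C[C@H:2]1[N:6](C)[CH2:8][C:3](C)=[CH:9]1`, how high is the barrier at each of the levels applied to it, and by how much does each differ from the level of the geometries?

Answer. Start with the drawn structures. In `C=C/[CH:2]=[N+:6](/C)[CH2-:8]` the atoms C2, N6 and C8 make up a chain of three. N6 carries a formal positive charge and a methyl group. C8 is a methylene end with a formal negative charge. C2 bears one hydrogen and a vinyl group. In `C[C:3]#[CH:9]` the triple bond joins C3, which bears a methyl group, and C9, which bears a hydrogen. The product `C=C[C@H:2]1[N:6](C)[CH2:8][C:3](C)=[CH:9]1` holds C2, N6, C8, C3 and C9 in one ring. Two bonds form: C2-C9 forms and C8-C3 forms. C2-N6 drops to a single bond, and C9-C3 is drawn triple in the alkyne and double in the product. At the saddle point the reacting atoms form a ring of five atoms. The methyl-bearing C3 is joined to the methylene end C8, and the hydrogen-bearing C9 is joined to the vinyl-bearing C2.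

How high does the saddle point lie above the two molecules? A convention is needed before any energy: the level is B3LYP-D3(BJ)/def2-SVP in the gas phase and the energies are given in electronic energy, unless something else is named; a barrier is counted from the separated molecules. With the geometries kept as optimised and every other level applied as a single point, on the geometries optimised at B3LYP-D3(BJ)/def2-SVP, the saddle point's and those of the minima on both sides, the barrier in electronic energy above the separated molecules in the gas phase comes to 1.8 kcal/mol at B3LYP-D3(BJ)/def2-SVP, 7.9 kcal/mol at B3LYP/6-31G(d), 4.2 kcal/mol at M06-2X/def2-TZVP, 0.5 kcal/mol at PBE0-D3(BJ)/def2-SVP, 4.5 kcal/mol at ωB97X-D/6-311+G(d,p) and 3.2 kcal/mol at ωB97X-D/def2-SVP.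

What does the closed ring return? At the geometry's own level the calculation finds a reaction energy of -76.1 kcal/mol in electronic energy between the separate, relaxed molecules of the two sides at B3LYP-D3(BJ)/def2-SVP in the gas phase. For the second level the result is a reaction energy of -73.7 kcal/mol in electronic energy between the separate, relaxed molecules of the two sides at B3LYP/6-31G(d)//B3LYP-D3(BJ)/def2-SVP in the gas phase. Next stands a reaction energy of -74.8 kcal/mol in electronic energy between the separate, relaxed molecules of the two sides at M06-2X/def2-TZVP//B3LYP-D3(BJ)/def2-SVP in the gas phase. Then comes a reaction energy of -86.2 kcal/mol in electronic energy between the separate, relaxed molecules of the two sides at PBE0-D3(BJ)/def2-SVP//B3LYP-D3(BJ)/def2-SVP in the gas phase. The last two levels yield a reaction energy of -81.1 kcal/mol in electronic energy between the separate, relaxed molecules of the two sides at ωB97X-D/6-311+G(d,p)//B3LYP-D3(BJ)/def2-SVP in the gas phase and a reaction energy of -86.1 kcal/mol in electronic energy between the separate, relaxed molecules of the two sides at ωB97X-D/def2-SVP//B3LYP-D3(BJ)/def2-SVP in the gas phase.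

Which way, and by how much, does each level differ in the barrier from the geometry's own? Going from B3LYP-D3(BJ)/def2-SVP to B3LYP/6-31G(d)//B3LYP-D3(BJ)/def2-SVP, in electronic energy in the gas phase, raises the barrier, counted from the separated molecules, by 6.0 kcal/mol. Going from B3LYP-D3(BJ)/def2-SVP to M06-2X/def2-TZVP//B3LYP-D3(BJ)/def2-SVP, in electronic energy in the gas phase, raises the barrier, counted from the separated molecules, by 2.4 kcal/mol. Going from B3LYP-D3(BJ)/def2-SVP to PBE0-D3(BJ)/def2-SVP//B3LYP-D3(BJ)/def2-SVP, in electronic energy in the gas phase, lowers the barrier, counted from the separated molecules, by 1.3 kcal/mol. Going from B3LYP-D3(BJ)/def2-SVP to ωB97X-D/6-311+G(d,p)//B3LYP-D3(BJ)/def2-SVP, in electronic energy in the gas phase, raises the barrier, counted from the separated molecules, by 2.6 kcal/mol. Going from B3LYP-D3(BJ)/def2-SVP to ωB97X-D/def2-SVP//B3LYP-D3(BJ)/def2-SVP, in electronic energy in the gas phase, raises the barrier, counted from the separated molecules, by 1.4 kcal/mol.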